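`O=[C:4]1[CH:1]=[CH:8][C@:5]1(F)Cc1ccccc1`

A: C5 carries the fluorine and a benzyl group. Next to it stands C4, the carbonyl carbon, which is also bonded to C1. C1 and C8 each carry one hydrogen and share the double bond. The ring as drawn has four atoms.

B: And the change as drawn?

A: The reaction is `O=[C:4]1[CH:1]=[CH:8][C@:5]1(F)Cc1ccccc1>>O=[C:4]=[CH:1]/[CH:8]=[C:5](\F)Cc1ccccc1`.

A: As drawn, from left to right, this step is an electrocyclic ring opening of a cyclobutenone to a vinylketene.

B: Which bonds change?

A: C4-C5 breaks. C4-C1 rises to a double bond, C8-C5 rises to a double bond, and C1-C8 drops to a single bond.

B: Then the open questions. How high is the barrier, which number do we call the barrier when one saddle point can be quoted in several ways, and from where is it counted?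

A: One convention: energies are given in electronic energy at ωB97M-V/def2-TZVP//B3LYP-D3(BJ)/def2-SVP in the gas phase, unless something else is named, and a barrier is counted from the reactant at its lowest located minimum. On that footing the step has a barrier in electronic energy above the reactant at its lowest located minimum at ωB97M-V/def2-TZVP//B3LYP-D3(BJ)/def2-SVP in the gas phase that comes to 38.7 kcal/mol.

B: That is the bare electronic energy. What happens once the zero-point term goes in?

A: The calculation arrives at a barrier in electronic energy with zero-point energy above the reactant at its lowest located minimum at ωB97M-V/def2-TZVP//B3LYP-D3(BJ)/def2-SVP in the gas phase that comes to 36.8 kcal/mol.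

B: And enthalpy?

A: There the step shows a barrier in enthalpy above the reactant at its lowest located minimum at ωB97M-V/def2-TZVP//B3LYP-D3(BJ)/def2-SVP in the gas phase that comes to 36.9 kcal/mol.

B: And the next kind along?

A: The saddle point stands at a barrier in free energy (harmonic, 1 atm) above the reactant at its lowest located minimum at ωB97M-V/def2-TZVP//B3LYP-D3(BJ)/def2-SVP in the gas phase that comes to 36.6 kcal/mol.

B: And with another treatment of the low modes?

A: Then we have a barrier in free energy (low modes after Grimme, 1 atm) above the reactant at its lowest located minimum at ωB97M-V/def2-TZVP//B3LYP-D3(BJ)/def2-SVP in the gas phase that comes to 36.7 kcal/mol.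

B: What is a standard state?

A: It is the reference concentration or pressure to which the free energy of each species is referred. At the other standard state there is a barrier in free energy (harmonic, 1 M) above the reactant at its lowest located minimum at ωB97M-V/def2-TZVP//B3LYP-D3(BJ)/def2-SVP in the gas phase that comes to 36.6 kcal/mol. With the low modes treated as before, there is a barrier in free energy (low modes after Grimme, 1 M) above the reactant at its lowest located minimum at ωB97M-V/def2-TZVP//B3LYP-D3(BJ)/def2-SVP in the gas phase that comes to 36.7 kcal/mol.

B: And the shift at the level of the geometry?

A: Going from electronic energy to free energy (low modes after Grimme, 1 M) at B3LYP-D3(BJ)/def2-SVP in the gas phase lowers the barrier, counted from the reactant at its lowest located minimum, by 2.0 kcal/mol.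

B: Back to electronic energy. The path has a minimum of its own at the reactant end. What does a count from there give?

A: From there the step has a barrier in electronic energy above the minimum at the reactant end of the path at ωB97M-V/def2-TZVP//B3LYP-D3(BJ)/def2-SVP in the gas phase that comes to 37.2 kcal/mol.

B: Where does the step lead?

A: The path shows a reaction energy of -9.4 kcal/mol in electronic energy between the minima at the two ends of the path at B3LYP-D3(BJ)/def2-SVP in the gas phase. The step has a reaction energy of -5.4 kcal/mol in electronic energy between the minima at the two ends of the path at ωB97M-V/def2-TZVP//B3LYP-D3(BJ)/def2-SVP in the gas phase.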